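`C/[C:4](N)=[C:9](/O)[N:3]=[CH2:1]`

Four atoms make the ring in which the bonds change at the saddle point: C1, N3, C9 and C4. I start from the open chain, `C/[C:4](N)=[C:9](/O)[N:3]=[CH2:1]`. I read it atom by atom. C1 is a methylene end, doubly bonded to N3. N3 is singly bonded to C9. C9 carries a hydroxyl group and is doubly bonded to C4. C4 carries a methyl group and an amino group. That is a chain of four atoms with two double bonds, one at each end.

Now the product, `C[C@:4]1(N)[CH2:1][N:3]=[C:9]1O`. C4 is joined to C1, so a ring has closed. I commit to the bond list. C4-C1 forms. C9-C4 drops to a single bond. C9-N3 rises to a double bond. C1-N3 drops to a single bond. One new single bond, one double bond moved to the middle, and C4 now has four different neighbours. No atom leaves and no hydrogen moves. The whole step is `C/[C:4](N)=[C:9](/O)[N:3]=[CH2:1]>>C[C@:4]1(N)[CH2:1][N:3]=[C:9]1O`.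

What is open? How high is the saddle point above the open chain? Where does the closed ring lie against the chain? How much does each number move when the level changes while the geometries stay as they were optimised?

I need a convention before any energy: the level is B3LYP-D3(BJ)/def2-SVP in the gas phase and the energies are given in electronic energy, unless something else is named; a barrier is counted from the minimum at the reactant end of the path.

I take the geometry's own level as the start. For the climb the calculation gives a barrier of 30.7 kcal/mol in electronic energy above the minimum at the reactant end of the path at B3LYP-D3(BJ)/def2-SVP in the gas phase. Across the step it gives a reaction energy of 1.2 kcal/mol in electronic energy between the minima at the two ends of the path at B3LYP-D3(BJ)/def2-SVP in the gas phase.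

Next I keep the functional and the basis set and take the dispersion term away. The calculation then gives a barrier of 31.0 kcal/mol in electronic energy above the minimum at the reactant end of the path at B3LYP/def2-SVP//B3LYP-D3(BJ)/def2-SVP in the gas phase. For the dispersion term itself, at B3LYP-D3(BJ)/def2-SVP, in electronic energy, the D3(BJ) dispersion term moves the barrier, counted from the minimum at the reactant end of the path, by 0.2 kcal/mol, which counts as about the same. Across the step the calculation gives a reaction energy of 1.1 kcal/mol in electronic energy between the minima at the two ends of the path at B3LYP/def2-SVP//B3LYP-D3(BJ)/def2-SVP in the gas phase.

Then I change both functional and basis set. Here the calculation gives a barrier of 31.2 kcal/mol in electronic energy above the minimum at the reactant end of the path at M06-2X/def2-TZVP//B3LYP-D3(BJ)/def2-SVP in the gas phase. For the two ends it gives a reaction energy of -3.6 kcal/mol in electronic energy between the minima at the two ends of the path at M06-2X/def2-TZVP//B3LYP-D3(BJ)/def2-SVP in the gas phase. As for the move in the barrier, going from B3LYP-D3(BJ)/def2-SVP to M06-2X/def2-TZVP//B3LYP-D3(BJ)/def2-SVP, in electronic energy in the gas phase, moves the barrier, counted from the minimum at the reactant end of the path, by 0.4 kcal/mol, which counts as about the same.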